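`C1N2C[C@H:9]2[C@H:6]1[OH:2]>>C(N1C[CH2:9]1)[CH:6]=[O:2]` is the first reaction. `CO[c:13]1[n:4][cH:1][nH:12][cH:11]1>>[H]/[N:12]=[CH:11]/[C-:13](OC)[N+:4]#[CH:1]` is the second reaction.

Start with the first one and read the atoms off slowly. What goes in is `C1N2C[C@H:9]2[C@H:6]1[OH:2]`, a small bicyclic amino alcohol. The ring nitrogen carries no label; it is bonded to C9 and to two methylene carbons. One methylene closes a three-membered ring with the nitrogen and C9. The other methylene runs on to C6, and C6 is bonded to C9, which makes a four-membered ring of the nitrogen, that methylene, C6 and C9. The two rings share the edge between the nitrogen and C9. C6 bears the hydroxyl group, O2 with H2 on it, and keeps a hydrogen of its own. C9 has its own hydrogen too.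

What comes out is `C(N1C[CH2:9]1)[CH:6]=[O:2]`, an aldehyde joined through a methylene to the nitrogen of a three-membered ring. What has to happen for that aldehyde to appear? The oxygen has to give up its hydrogen, and C6 has to let go of one carbon neighbour. O2-H2 breaks and C9-H2 forms, which takes H2 from oxygen to carbon. C6-C9 breaks as well. That bond lies in the four-membered ring alone, so the four-membered ring opens and the three-membered ring stays. O2-C6 rises to a double bond. One bond forms, two break, and one changes its order. At the end there is a carbonyl group at C6 where the hydroxyl group stood, and C9 has become a ring methylene holding the former H2. In the calculation, the reacting atoms O2, H2, C9 and C6 form a ring of four atoms at the transition state.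

The level is ωB97M-V/def2-TZVP on geometries from B3LYP-D3(BJ)/def2-SVP in the gas phase throughout; each barrier is counted from the minimum at the reactant end of the path. Temperature 298.15 K; zero-point and thermal terms from a frequency calculation at B3LYP-D3(BJ)/def2-SVP. For the first reaction, in kcal/mol: 74.6 in electronic energy, 69.6 with zero-point energy, 69.6 as an enthalpy, 69.6 as a free energy (harmonic, 1 atm), 69.6 as a free energy (low modes after Grimme, 1 M).

Now the second reaction, which has a quite different look. In goes `CO[c:13]1[n:4][cH:1][nH:12][cH:11]1`, an imidazole with a methoxy group. Going round the five-membered ring: C13 bears the methoxy group and is bonded to N4 and C11; N4 is bonded to C1; C1 carries a hydrogen and is bonded to N12; N12 carries a hydrogen and is bonded to C11, which carries a hydrogen as well.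

Out comes `[H]/[N:12]=[CH:11]/[C-:13](OC)[N+:4]#[CH:1]`, an open chain with formal charges. Which ring bond has to go for that chain to appear? N12-C1 breaks, the one bond that breaks here, and no new bond forms. C11-N12 rises to a double bond. C13-C11 drops to a single bond. C1-N4 is drawn as a triple bond at the end, with a formal plus on N4 and a formal minus on C13. The methoxy group stays on C13, and each hydrogen stays on the atom that held it at the start. New in the drawing are the open chain, the two formal charges and the carbon-nitrogen double bond at the far end of the chain.

From electronic energy to free energy, the second reaction's barrier in kcal/mol reads 71.9 (electronic energy), 68.5 (zero-point energy added), 68.8 (enthalpy), 68.1 (free energy, harmonic, 1 atm), 68.1 (free energy, low modes after Grimme, 1 M).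

A move of the standard state from 1 atm to 1 M changes neither free-energy barrier: one species goes in and one saddle point comes out in each reaction. The low modes' treatment after Grimme moves the first reaction's barrier by 0.0 and the second's by 0.0 kcal/mol in the last step, apart from the standard state.

Back to the two drawings. Each one opens a ring by losing one ring bond: a carbon-carbon bond in the first reaction, a carbon-nitrogen bond in the second. The first reaction ends with a three-membered ring still in place, the second with no ring at all. The first product is drawn without formal charges, and the second is drawn with a plus on nitrogen and a minus on carbon. One drawing moves a hydrogen from oxygen to carbon, while the other leaves every hydrogen where it was. The substituents differ too: a hydroxyl group in one starting molecule, a methoxy group in the other.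

Side by side, one or more of the bonds that form or break in the first reaction end at a hydrogen atom, in the second reaction none does; both start from one molecule and end as one; the two are paired because their electronic barriers lie within 5.0 kcal/mol, their heavy atoms within three, they share no molecule and are not of one class.

The first reaction's barrier is the higher in both: by 2.7 kcal/mol in electronic energy and by 1.5 kcal/mol in free energy (low modes after Grimme, 1 M), a gap narrower by 1.2 kcal/mol.

Step by step, the first reaction's barrier less the second's changes by -1.6 with zero-point energy, by -0.3 on the way to enthalpy, by +0.7 on the way to free energy and by 0.0 kcal/mol in the last step; a plus raises the first reaction's barrier against the second's.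

No other step moves the gap as far as zero-point energy does; among pairs of this kind (a hydrogen at the changing bonds in one reaction alone; both from one molecule to one) chosen as this one is, computed alike, in which one step leads at all, it is that step in 74 of every 100; what zero-point energy gives, the step to free energy takes back in part.

Adding zero-point energy moves the first reaction's barrier by -5.0 and the second reaction's by -3.4 kcal/mol: the first reaction's step is the lower.

O2-H2, the bond that breaks, sits in the hydroxyl group on ring carbon C6 of the bicyclic alcohol.

As drawn, the first reaction starts with seven bonds to hydrogen, the second with six.

Above 2,500 cm-1 the first reaction has seven modes in the reactant and six at the saddle point, the second six and six; in both the first count equals the number of bonds to hydrogen atoms; the first reaction has one such mode fewer at its saddle point and one bond to hydrogen that breaks, O2-H2; the second reaction has none fewer and none that breaks.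

Of the two zero-point steps the modes above 2,500 cm-1 give -5.6 in the first reaction and -0.8 kcal/mol in the second, the lower in the first reaction; all other modes together give +0.6 in the first and -2.6 kcal/mol in the second.

The zero-point step is the lower where a hydrogen is among the atoms whose bonds form or break, as in 79 of 100 pairs of this kind; here every pair of the kind is counted, whichever step leads, and only the two zero-point steps are compared.

The modes above 2,500 cm-1 are the stretches of the bonds to hydrogen; in the first reaction the hydrogen whose bond breaks has no such stretch at the saddle point, and that stretch's zero-point energy comes off the barrier; all other modes together close again 3.2 kcal/mol of the gap of 4.8 kcal/mol that the modes above 2,500 cm-1 put between the two zero-point steps.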